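`[CH2:7]=[O+:2][O-:4].FC(F)(F)C(F)(F)[CH:5]=[CH2:1]`

What does swapping the pentafluoroethyl group on C5 for a 4-cyanophenyl group do to this cycloaddition?

Start with the drawings. The pentafluoroethyl member is `[CH2:7]=[O+:2][O-:4].FC(F)(F)C(F)(F)[CH:5]=[CH2:1]>>FC(F)(F)C(F)(F)[C@@H:5]1[O:4][O:2][CH2:7][CH2:1]1`, and the 4-cyanophenyl member is `[CH2:7]=[O+:2][O-:4].N#Cc1ccc([CH:5]=[CH2:1])cc1>>N#Cc1ccc([C@H:5]2[O:4][O:2][CH2:7][CH2:1]2)cc1`. Both share the same partner, `[CH2:7]=[O+:2][O-:4]`, with C7 at its carbon end and O4 at its terminal oxygen. The alkene carbons are C1 and C5. C1 bears only hydrogens, and C5 bears the group that varies. C7-C1 forms at one end and O4-C5 forms at the other. C1-C5 drops to a single bond, and so does C7-O2. The change sits directly on an atom that gains a bond. The product is a ring of five atoms with two oxygens side by side.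

From the structures alone the forecaster reasoned that the 4-cyanophenyl group would extend the alkene pi system and would spread any charge building at C5. It reasoned that the cyano group would also lower the alkene empty orbital. The forecaster argued that the pentafluoroethyl group would withdraw only through its single bonds and could spread no charge at C5. The forecaster expected the 4-cyanophenyl member to have the lower barrier, and it guessed a size for the gap between them.

The level is ωB97M-V/def2-TZVP//B3LYP-D3(BJ)/def2-SVP in the gas phase and the energies are given in electronic energy, unless something else is named; a barrier is counted from the separated molecules. On the order of the two members, the blind forecast that the 4-cyanophenyl member would have the lower barrier holds: the barrier in electronic energy above the separated molecules at ωB97M-V/def2-TZVP//B3LYP-D3(BJ)/def2-SVP in the gas phase for the 4-cyanophenyl member, -4.0 kcal/mol, is lower than that for the pentafluoroethyl member, -0.4 kcal/mol. The blind forecast of 3.0 kcal/mol for the gap by which the 4-cyanophenyl member would lie below the other, both barriers taken in electronic energy above the separated molecules at ωB97M-V/def2-TZVP//B3LYP-D3(BJ)/def2-SVP in the gas phase, came out 0.6 kcal/mol too small, which counts as a hit. In the calculation, the barrier in electronic energy above the separated molecules at ωB97M-V/def2-TZVP//B3LYP-D3(BJ)/def2-SVP in the gas phase of the pentafluoroethyl member lies 3.6 kcal/mol above that of the 4-cyanophenyl member.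

Now the two transition states, one bond at a time. The varied group stands on C5. The bond to ask about next is O4-C5. O4-C5 at the transition state of the pentafluoroethyl member, 2.40 Å, is shorter than that bond at the transition state of the 4-cyanophenyl member, 2.53 Å. Then comes C7-C1, at the other end of the dipole. The optimised structures have C7-C1 at 2.51 Å and O4-C5 at 2.40 Å at the transition state of the pentafluoroethyl member, alongside C7-C1 at 2.51 Å and O4-C5 at 2.53 Å at the transition state of the 4-cyanophenyl member.

For the progress of each bond, the bond orders are of Wiberg's kind, in the IAO basis, at B3LYP-D3(BJ)/def2-SVP. The two members are about the same in the C7-C1 distance, the share of its change in bond order that C7-C1 has made and the share of its change in bond order that O4-C5 has made, all at the transition state. C7-C1 and O4-C5 are about equally far along at the transition state of the pentafluoroethyl member. As for the position on the path, the transition state is early in both members. For the whole step, the reaction energy in electronic energy between the separate, relaxed molecules of the two sides at ωB97M-V/def2-TZVP//B3LYP-D3(BJ)/def2-SVP in the gas phase for the 4-cyanophenyl member, -70.4 kcal/mol, and that for the pentafluoroethyl member, -70.8 kcal/mol, are about the same. For comparison, the barrier in electronic energy above the separated molecules at B3LYP-D3(BJ)/def2-SVP in the gas phase for the 4-cyanophenyl member, -6.8 kcal/mol, is lower than that for the pentafluoroethyl member, -4.3 kcal/mol.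

Does the O4-C5 distance at the transition state go along with the barrier in this pair?

In this pair the lower barrier in electronic energy above the separated molecules at ωB97M-V/def2-TZVP//B3LYP-D3(BJ)/def2-SVP in the gas phase goes with the longer O4-C5 distance at the transition state.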